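Two bonds have to be made in `C[N-:4][N+:9]#[C:2]c1ccccc1.CC(=O)[C:5]#[CH:1]>>CC(=O)[c:5]1[c:2](-c2ccccc2)[n:9][n:4](C)[cH:1]1`, namely C2-C5 and N4-C1. No atom pair comes apart. C2-N9 and C5-C1 are drawn as triple bonds on the left, and each pair stands in the five-membered ring of the product on the right. N4 bears the methyl group and a formal negative charge, N9 a formal positive charge, C2 the phenyl ring and C5 the acetyl group.

The step drawn here, read from left to right, is a 1,3-dipolar cycloaddition of a nitrile imine to an alkyne.

Which structures carry the energies? The saddle point and the minima on both sides were optimised at B3LYP-D3(BJ)/def2-SVP, and at the saddle point the reacting atoms form a ring of five atoms. Each other level below is a single point on those structures.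

How high is the barrier at the level of the optimisation, and what does the whole step release? What follows is electronic energy at B3LYP-D3(BJ)/def2-SVP in the gas phase wherever nothing else is named, with each barrier counted from the complex of the two partners. The calculation gives a barrier of 5.3 kcal/mol above the complex of the two partners, in electronic energy at B3LYP-D3(BJ)/def2-SVP in the gas phase. For the whole step it finds a -107.7 kcal/mol reaction energy between the minima at the two ends of the path, in electronic energy at B3LYP-D3(BJ)/def2-SVP in the gas phase.

What becomes of these two numbers at PBE0-D3(BJ)/def2-SVP? The saddle point there comes out with a barrier of 4.2 kcal/mol above the complex of the two partners, in electronic energy at PBE0-D3(BJ)/def2-SVP//B3LYP-D3(BJ)/def2-SVP in the gas phase. The two ends of the path are separated by a -119.5 kcal/mol reaction energy between the minima at the two ends of the path, in electronic energy at PBE0-D3(BJ)/def2-SVP//B3LYP-D3(BJ)/def2-SVP in the gas phase. In electronic energy in the gas phase, the change from B3LYP-D3(BJ)/def2-SVP to PBE0-D3(BJ)/def2-SVP//B3LYP-D3(BJ)/def2-SVP lowers the barrier, counted from the complex of the two partners, by 1.1 kcal/mol.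

And at ωB97X-D/def2-SVP? Here the saddle point carries a barrier of 7.3 kcal/mol above the complex of the two partners, in electronic energy at ωB97X-D/def2-SVP//B3LYP-D3(BJ)/def2-SVP in the gas phase. The step as a whole has a -118.6 kcal/mol reaction energy between the minima at the two ends of the path, in electronic energy at ωB97X-D/def2-SVP//B3LYP-D3(BJ)/def2-SVP in the gas phase. In electronic energy in the gas phase, the change from B3LYP-D3(BJ)/def2-SVP to ωB97X-D/def2-SVP//B3LYP-D3(BJ)/def2-SVP raises the barrier, counted from the complex of the two partners, by 2.0 kcal/mol.

One functional with two basis sets remains, and M06-2X/6-31G(d) comes next. What does it give? The calculation arrives at a barrier of 7.0 kcal/mol above the complex of the two partners, in electronic energy at M06-2X/6-31G(d)//B3LYP-D3(BJ)/def2-SVP in the gas phase. Beside this barrier stands a -114.6 kcal/mol reaction energy between the minima at the two ends of the path, in electronic energy at M06-2X/6-31G(d)//B3LYP-D3(BJ)/def2-SVP in the gas phase. In electronic energy in the gas phase, the change from B3LYP-D3(BJ)/def2-SVP to M06-2X/6-31G(d)//B3LYP-D3(BJ)/def2-SVP raises the barrier, counted from the complex of the two partners, by 1.7 kcal/mol.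

What, finally, does M06-2X/6-311+G(d,p) give for this saddle point? Its single point yields a barrier of 7.2 kcal/mol above the complex of the two partners, in electronic energy at M06-2X/6-311+G(d,p)//B3LYP-D3(BJ)/def2-SVP in the gas phase. For the two ends of the path the energies yield a -110.1 kcal/mol reaction energy between the minima at the two ends of the path, in electronic energy at M06-2X/6-311+G(d,p)//B3LYP-D3(BJ)/def2-SVP in the gas phase. In electronic energy in the gas phase, the change from B3LYP-D3(BJ)/def2-SVP to M06-2X/6-311+G(d,p)//B3LYP-D3(BJ)/def2-SVP raises the barrier, counted from the complex of the two partners, by 1.9 kcal/mol.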